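`C[S@@:2]([CH2:8][CH3:6])=[N:9]S(=O)(=O)c1ccoc1`

Start with the bonds H6-N9, H6-C6 and C8-S2, and find them in the drawing: `C[S@@:2]([CH2:8][CH3:6])=[N:9]S(=O)(=O)c1ccoc1>>[CH2:6]=[CH2:8].C[S:2][NH:9]S(=O)(=O)c1ccoc1`. As drawn, from left to right, this step is a syn elimination of a sulfilimine over five centres, the nitrogen taking the beta hydrogen, giving an alkene and a sulfenamide. What is the reactant? It is a sulfilimine: the sulfur S2 carries a methyl group, an ethyl group and a double bond to N9. Which carbon of the ethyl group is which? C8 is the methylene carbon bonded to S2, and C6 is the terminal carbon, which carries H6 and two further hydrogens. What does N9 bear? Beyond S2, its one neighbour is the sulfur of a sulfonyl group, and that sulfonyl sulfur is attached to a carbon of a furan ring. Now the changes. H6-C6 breaks and H6-N9 forms. C8-S2 breaks, and C6-C8 rises to a double bond. What comes out? You get two molecules: ethene, `[CH2:6]=[CH2:8]`, built from C6 and C8, and the sulfenamide `C[S:2][NH:9]S(=O)(=O)c1ccoc1`, in which S2 now bears the methyl group and a single bond to N9, while N9 bears the former H6 alongside the sulfonyl group. Harmonic frequencies, geometries and energies all come from B3LYP-D3(BJ)/def2-SVP; an ideal gas, 1 atm, 298.15 K; both barriers are heights above the reactant at its lowest located minimum; throughout this class one molecule passes through the saddle point. To reach a free energy of activation the electronic barrier is corrected for zero-point energy, for thermal enthalpy and, through minus the temperature times its change, for entropy. This step has an electronic barrier of 22.4 kcal/mol; in free energy it stands at 19.0 kcal/mol: a correction of -3.4 kcal/mol. 95 of this class's steps give a median correction of -3.6 kcal/mol; their middle four fifths span -4.2 kcal/mol to -3.1 kcal/mol; the step told here lies inside that range. Once 3.6 kcal/mol was taken off, the electronic barrier came within the margin, 0.6 kcal/mol, of the barrier in free energy in at least four of five counted steps; estimate a further step likewise. On this step the rule predicts 18.8 kcal/mol, the calculation finds 19.0 kcal/mol, 0.2 kcal/mol away, inside the margin. This step's electronic barrier is better taken from ωB97M-V/def2-TZVP, which on the same geometries gives 34.6 kcal/mol.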